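`C[C:5](=O)[O:3]/[C:9](C)=[CH:1]\[C:2](c1ccc(C#N)cc1)=[O:4]`

The bonds to make and break both end at the acetyl carbon C5, and the drawing shows where they lie: `C[C:5](=O)[O:3]/[C:9](C)=[CH:1]\[C:2](c1ccc(C#N)cc1)=[O:4]>>C[C:5](=O)[O:4]/[C:2](c1ccc(C#N)cc1)=[CH:1]\[C:9](C)=[O:3]`. The starting molecule is an enol acetate of a diketone. O3 joins the acetyl group to C9, and C9 also carries a methyl group and a double bond to C1, a carbon with a single hydrogen. C1 is joined to C2, a ketone carbon that holds O4 as its carbonyl oxygen and carries a phenyl ring with a cyano group para to C2. The two oxygens are linked through the three-carbon chain C9, C1, C2, and the acetyl group has to cross from one end of that chain to the other. O4-C5 forms and O3-C5 breaks, which carries the acetyl group from O3 to O4. C2-C1 rises to a double bond and C1-C9 drops to a single bond, leaving the enol ester at C2, next to the cyano-bearing ring. O4-C2 drops to a single bond and C9-O3 rises to a double bond, and C9 is now a ketone carbon. This reaction's class has a card (a summary in numbers, counted over reactions of one class), which rests on 36 reactions of our own computing; each is, as drawn, a 1,5-shift of an acyl group between the two oxygens of an enol ester of a 1,3-dicarbonyl compound; these reactions all start from an enol ester formed at the acetyl group of a 1,3-diketone or the formyl group of a 3-oxoaldehyde with an aryl or hetaryl group on the ketone carbon, on the shifting acyl carbon or on the middle carbon; in all they have 17 to 21 non-hydrogen atoms. All energies here are electronic, at ωB97M-V/def2-TZVP//B3LYP-D3(BJ)/def2-SVP in the gas phase, and a barrier is measured from the minimum at the reactant end of the path. 15.4 kcal/mol is the card's median barrier, and 12.2 kcal/mol to 17.8 kcal/mol holds eight of ten of its barriers. The card checks itself: one member is left out and estimated by the median of the rest, and so each in turn; the mean miss is 1.8 kcal/mol, and for 58% of the members the estimate comes within two kcal/mol. For this reaction, left out of the count, the card says 15.5 kcal/mol. Computed, this reaction's barrier comes to 13.9 kcal/mol. Among the card's barriers this one lies inside the span that holds eight of ten. The estimate stands 1.6 kcal/mol too high, which is about as large as the 1.8 kcal/mol that the card errs by on the mean. At the saddle point, O4-C5 measures 1.68 Å to 1.78 Å in eight of ten of the card's reactions, 1.75 Å by the card's estimate and 1.75 Å in the calculation; O3-C5 measures 1.68 Å to 1.78 Å in eight of ten of the card's reactions, 1.76 Å by the card's estimate and 1.75 Å in the calculation.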